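Put yourself in the forecaster's seat, with nothing but the drawings in front of you. The forecaster thought at once of a group transfer through a ring of reacting atoms, and it reasoned that such a step would not be easy in either direction.

Let me show you what it was looking at. The reactants are `C[CH:4]=[CH2:6]` and `C=C(C)/[C:3](=[N:1]/[H])[O:8]C`, and the products are `C=C(C)[C:3]#[N:1]` and `C[O:8][CH:4](C)[CH3:6]`. Read the labels with me. In the reactant H1 is bonded to N1, and the methoxy oxygen O8 is bonded to C3. In the product the former H1 is bonded to C6 and O8 to C4. So C6-H1 forms, C4-O8 forms, H1-N1 breaks and O8-C3 breaks. The six reacting atoms are N1, H1, C6, C4, O8 and C3.

How high would the climb be? The forecaster argued that the alkene should be a poor acceptor for a proton. It reasoned that the hydrogen on nitrogen would be only weakly acidic. It thought that the methoxy oxygen would have to leave an unsaturated carbon while attacking as a weak nucleophile. The forecaster expected some relief from the methyl group on C4, which should steady positive charge there. From these reasons the forecaster concluded that the barrier should be high.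

And the geometry? The forecaster pictured H1 roughly between N1 and C6, so it expected H1-N1 to be clearly stretched. It reasoned that O8-C3 should also be stretched a good deal as the nitrile takes shape. The forecaster judged the energy change to be close to neutral and both breaking bonds to be about equally broken, so it expected a central transition state.

Bond orders (Wiberg, IAO basis) and IAO charges are ours, at B3LYP-D3(BJ)/def2-SVP on the geometries of the RGD1 data set. The saddle point and the energies are that set's own: electronic energies at B3LYP-D3/TZVP in the gas phase, each side as the set optimised it, each molecule on its own. The set assigned the saddle point to this reaction with a trained classifier, and it reports no path followed from it at a DFT level.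

Begin with the hydrogen. The optimised saddle point has an H1-N1 distance of 1.44 Å at the transition state, and the forecast of 1.35 Å for H1-N1 was 0.09 Å too short, which counts as a hit. Its new partner stands close by, with a C6-H1 distance of 1.28 Å. What about the oxygen? Here you find an O8-C3 distance of 1.72 Å. On this carbon-oxygen bond, the forecast of 1.85 Å for O8-C3 was 0.13 Å too long, which counts as a hit. On the other side of the oxygen the calculation shows a C4-O8 distance of 2.06 Å.

Lengths are one measure, bond orders another. How far has each bond come? For the two breaking bonds, H1-N1 has made 63% of its change in bond order, and O8-C3 has made 48% of its change in bond order. For the two forming ones, C6-H1 has made 54% of its change in bond order, and C4-O8 has made 38% of its change in bond order. At the transition state, C4-O8 is less advanced than C6-H1. On average the four forming and breaking bonds stand at 51% of their change in bond order at the transition state, and the six-atom ring shows a synchronicity of 0.90 at the transition state. Where does that place the saddle point? The blind forecast that the transition state would be central holds: the saddle point is central.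

Now the energies. Between the two sides the data set has a reaction energy of -7.1 kcal/mol. At this level, for the separate molecules, that is more downhill than the near-neutral change the forecaster expected. The way back meets a reverse barrier of 67.4 kcal/mol above the separate products. In the forward direction you face a barrier of 60.2 kcal/mol above the separate reactants; the blind forecast of 55.0 kcal/mol for the barrier was 5.2 kcal/mol too low.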